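Start with the groups in `CC(C)(C)C[C:8]#[CH:6].C[B:3](Cl)[Cl:9]>>CC(C)(C)C/[C:8](=[CH:6]/[B:3](C)Cl)[Cl:9]`. C6 is the terminal alkyne carbon and carries one hydrogen. C8 is the inner alkyne carbon and carries a methylene group, and that methylene is bonded to a tert-butyl group. B3 carries a methyl group and two chlorines, one of which is Cl9. On the right-hand side, the methyl group and the other chlorine are still on boron, boron is on C6, and Cl9 is on C8. Two bonds form, C6-B3 and C8-Cl9, and one breaks, B3-Cl9. C6-C8 is drawn triple on the left and double on the right.

As drawn, from left to right, this step is a haloboration of an alkyne, boron and the halogen adding to one side over four centres.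

Questions to keep open: how high is the barrier of this saddle point? From which starting point is it counted? How does the number move with the level of theory and with a continuum medium? Where does the step end in energy?

One convention to keep in mind: unless something else is named, an energy here is an electronic energy at ωB97M-V/def2-TZVP on geometries from B3LYP-D3(BJ)/def2-SVP in the gas phase and a barrier is counted from the separated molecules. For the step as drawn, the calculation finds a barrier of 14.3 kcal/mol at ωB97M-V/def2-TZVP//B3LYP-D3(BJ)/def2-SVP in the gas phase, in electronic energy, above the separated molecules.

Now the starting point. The two partners also form a complex, and that minimum at the reactant end of the path is a zero of its own. The same saddle point then stands at a barrier of 19.2 kcal/mol at ωB97M-V/def2-TZVP//B3LYP-D3(BJ)/def2-SVP in the gas phase, in electronic energy, above the complex of the two partners. How far apart do the two zeros lie? Counted from the complex of the two partners the barrier in electronic energy at B3LYP-D3(BJ)/def2-SVP in the gas phase is 7.1 kcal/mol higher than counted from the separated molecules. Keep basis-set superposition in mind: with a double-zeta basis, partners that sit close use each other's basis functions, so the complex and the saddle point both come out a few kcal/mol too low relative to the separated molecules.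

Next comes the level of theory, with the structures kept. Keeping the structures of the saddle point and of the minima on both sides as B3LYP-D3(BJ)/def2-SVP gave them, the barrier in electronic energy above the separated molecules in the gas phase is 10.5 kcal/mol at B3LYP-D3(BJ)/def2-SVP, 15.5 kcal/mol at B3LYP/6-31G(d), 13.3 kcal/mol at B3LYP-D3(BJ)/def2-TZVP, 13.0 kcal/mol at ωB97X-D/def2-SVP and 14.3 kcal/mol at ωB97M-V/def2-TZVP. Then the shifts against the level that supplied the geometries, one at a time. With B3LYP-D3(BJ)/def2-SVP as the reference, B3LYP/6-31G(d)//B3LYP-D3(BJ)/def2-SVP gives a barrier, counted from the separated molecules, that is 5.0 kcal/mol higher, in electronic energy in the gas phase. Next, with B3LYP-D3(BJ)/def2-SVP as the reference, B3LYP-D3(BJ)/def2-TZVP//B3LYP-D3(BJ)/def2-SVP gives a barrier, counted from the separated molecules, that is 2.8 kcal/mol higher, in electronic energy in the gas phase. And the third shift: with B3LYP-D3(BJ)/def2-SVP as the reference, ωB97X-D/def2-SVP//B3LYP-D3(BJ)/def2-SVP gives a barrier, counted from the separated molecules, that is 2.5 kcal/mol higher, in electronic energy in the gas phase.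

What does a continuum medium do to the count from the separated molecules? At B3LYP-D3(BJ)/def2-SVP, in electronic energy, a conductor-like polarizable continuum model of acetonitrile in place of the gas phase lowers the barrier, counted from the separated molecules, by 4.1 kcal/mol, and at B3LYP-D3(BJ)/def2-SVP, in electronic energy, the SMD (solvation model based on density) continuum model of acetonitrile in place of the gas phase lowers the barrier, counted from the separated molecules, by 4.3 kcal/mol. For the second medium, at B3LYP-D3(BJ)/def2-SVP, in electronic energy, a conductor-like polarizable continuum model of toluene in place of the gas phase lowers the barrier, counted from the separated molecules, by 2.2 kcal/mol, and at B3LYP-D3(BJ)/def2-SVP, in electronic energy, the SMD (solvation model based on density) continuum model of toluene in place of the gas phase lowers the barrier, counted from the separated molecules, by 2.2 kcal/mol.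

Where does the step lead? The path has a reaction energy of -9.6 kcal/mol at B3LYP-D3(BJ)/def2-SVP in the gas phase, in electronic energy, between the minima at the two ends of the path. The step shows a reaction energy of -8.2 kcal/mol at ωB97M-V/def2-TZVP//B3LYP-D3(BJ)/def2-SVP in the gas phase, in electronic energy, between the minima at the two ends of the path.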